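Reading `CC(C)Oc1cc[n:9][c:8]([N:2]=[N+:1]=[N-:5])c1>>CC(C)Oc1cc[n:9]2[c:8](c1)[n:2][n:1][n:5]2` from left to right, the one bond to make is N9-N5, and it joins the pyridine ring nitrogen N9 to N5, the end nitrogen of the azide group.

As drawn, from left to right, this step is an azide-tetrazole ring closure.

Nothing has to break outright: every bond of the reactant is still there in the product, and no atom comes in or leaves, so `CC(C)Oc1ccnc(N=[N+]=[N-])c1` and `CC(C)Oc1ccn2nnnc2c1` are isomers. Worth keeping that straight when I come back to this: one new bond, and the rest of the change is in bonds that stay in place.

Now the reactant, atom by atom. It is a pyridine ring with two substituents. The azide group sits on C8, the ring carbon directly bonded to N9. Its three nitrogens form a chain: N2 on C8, then N1 in the middle with the formal plus charge, then N5 at the end with the formal minus charge. So N9, C8, N2, N1 and N5 form one connected chain, with N9 and N5 as its two ends, and the new bond links those ends.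

What else sits at these atoms? C8 carries no hydrogen: its three neighbours are N9, N2 and a ring carbon that bears a hydrogen. N9 has two neighbours in the reactant, C8 and a ring carbon that also bears a hydrogen, and it carries no substituent. The second substituent is the isopropoxy group, bonded through its oxygen to the ring carbon opposite N9, with one ring carbon between it and C8. None of its bonds changes.

Then the product. As drawn, the formal charges of the azide group are gone, and the molecule has a five-membered ring, four nitrogens and one carbon, fused to the six-membered ring. The two rings share N9 and C8, and N9 now has three neighbours: C8, its ring carbon and N5. In the reactant, C8-N2 is drawn as a single bond and N1-N5 as a double bond; in the product, both stand in the new ring.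

At B3LYP-D3(BJ)/def2-SVP in the gas phase: electronic energies, counted from the minimum at the reactant end of the path; a bond's progress is the share made of its change in Wiberg bond order between the path's two ends.

20.0 kcal/mol up to the saddle point, +1.4 kcal/mol from end to end of the path.

The saddle point has N9-N5 at 1.99 Å (bond order 0.44).

The 382 steps of its class, computed alike, have a median of 36% for how far the forming bond has come at the saddle point, and eight of ten lie between 23% and 39%; here it is 37%: this step lies inside that span.

Halved at the median of their reaction energies, +0.9 kcal/mol, these steps show a median of 25% at the saddle points of the half with the lower reaction energies and of 38% in the other half: in this class the bonds have come less far at the saddle points of the steps with the lower reaction energies; this step is of the half with the higher reaction energies.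

Three classes, computed alike and ordered by their median reaction energies, each with that median and, behind it, the median of how far the bonds have come at its saddle points: 158 steps of the kind a 1,3-dipolar cycloaddition of an azimine to an alkyne: -51.5 kcal/mol, 30%; 90 steps of the kind a [3,3]-sigmatropic rearrangement of an allylic imidate to an amide (the Overman type): -19.1 kcal/mol, 45%; this step's own class, 382 steps: +0.9 kcal/mol, 36%.

A next step of this step's class has 13 points to allow for around the class's median: eight of ten or more of its steps keep within that; less far the lower that next step's reaction energy. On the same geometries the more reliable ωB97M-V/def2-TZVP gives this step a reaction energy of -4.3 kcal/mol. In electronic energy the step is therefore downhill, not uphill. At ωB97M-V/def2-TZVP the median reaction energy for this step's class would be about -5 kcal/mol in place of +0.9 kcal/mol, so over half of the steps counted for it are downhill, not uphill.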